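In `C[C:1](=[O:2])[C@@H:4](c1ccoc1)[SiH3:9]` the carbon C4 bears a silyl group, a hydrogen and a furan ring, and it stands next to the carbonyl carbon C1, which carries O2 and a methyl group. Si9 is bonded to C4 and O2 is bonded to C1, so the silicon and the carbonyl oxygen sit on neighbouring carbons. The silicon carries three hydrogens as drawn. The mirror-image structure `C[C:1](=[O:2])[C@H:4](c1ccoc1)[SiH3:9]` has the same connectivity, with the opposite configuration at C4.

Each structure can pass its silyl group from carbon to oxygen, as drawn in `C[C:1](=[O:2])[C@@H:4](c1ccoc1)[SiH3:9]>>C/[C:1]([O:2][SiH3:9])=[CH:4]/c1ccoc1` and in `C[C:1](=[O:2])[C@H:4](c1ccoc1)[SiH3:9]>>C/[C:1]([O:2][SiH3:9])=[CH:4]\c1ccoc1`. The two paths are drawn from mirror images, but either enantiomer can take either path. The bonds that change are the same on both paths: Si9-O2 forms, Si9-C4 breaks, C4-C1 rises to a double bond and C1-O2 drops to a single bond. C4 keeps its hydrogen and its furan ring, C1 keeps its methyl group, and the stereocentre at C4 is lost. The fork lies in the geometry of the new alkene. The Z-alkene path ends in `C/[C:1](=[CH:4]/c1ccoc1)[O:2][SiH3:9]`, with the furan ring on the same side of the double bond as O2. The E-alkene path ends in `C/C(=C\c1ccoc1)O[SiH3]`, with the furan ring on the same side as the methyl group.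

From the structures one would expect C4 to flatten on the way to the transition state. The forecaster reasoned that the hydrogen and the furan ring would swing toward the plane of the forming alkene. On the E-alkene path the ring would come to lie beside the methyl group on C1 as the double bond develops. On the Z-alkene path the ring should lie on the side of O2, and the hydrogen on C4 should face the methyl group. The forecaster judged that a methyl group would fill more of that plane than an oxygen with its silyl group lifted out of it. The E-alkene transition state should therefore carry a penalty. The forecaster thought that the flat furan ring and the hydrogens on silicon would keep this penalty within limits. The forecaster expected that the Z-alkene path would have the lower barrier and that a definite gap would separate the two paths.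

Barriers are counted from the reactant at its lowest located minimum; unless something else is named they are given in electronic energy, in the gas phase, at ωB97M-V/def2-TZVP//B3LYP-D3(BJ)/def2-SVP. As to the ranking of the two paths, the blind forecast that the Z-alkene path would have the lower barrier does not hold: the barrier in electronic energy above the reactant at its lowest located minimum at ωB97M-V/def2-TZVP//B3LYP-D3(BJ)/def2-SVP in the gas phase on the Z-alkene path, 28.6 kcal/mol, is higher than that on the E-alkene path, 24.1 kcal/mol. The blind forecast of 1.5 kcal/mol for the gap by which the Z-alkene path would lie below the other, both barriers taken in electronic energy above the reactant at its lowest located minimum at ωB97M-V/def2-TZVP//B3LYP-D3(BJ)/def2-SVP in the gas phase, came out 6.0 kcal/mol too large. The E-alkene path is favoured over the Z-alkene path, of the paths computed, and the barrier in electronic energy above the reactant at its lowest located minimum at ωB97M-V/def2-TZVP//B3LYP-D3(BJ)/def2-SVP in the gas phase of the Z-alkene path lies 4.5 kcal/mol above that of the E-alkene path.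

The next question concerns the two saddle points themselves. Charges are IAO charges and bond orders are Wiberg bond orders in the IAO basis, at B3LYP-D3(BJ)/def2-SVP. The transition state is central in both paths. For the two bonds to silicon on the E-alkene path, Si9-C4 and Si9-O2 are about equally far along at the E-alkene transition state. Set side by side, the two paths are about the same in the share of its change in bond order that Si9-O2 has made, the share of its change in bond order that Si9-C4 has made, the charge on C4 and the charge on O2, all at the transition state. The migrating silicon shows a charge of 0.75 e on Si9 at the E-alkene transition state, beside a charge of 0.77 e on Si9 at the Z-alkene transition state. Turning to the products of the two paths, the reaction energy in electronic energy between the separate, relaxed molecules of the two sides at ωB97M-V/def2-TZVP//B3LYP-D3(BJ)/def2-SVP in the gas phase on the E-alkene path, -9.6 kcal/mol, is higher than that on the Z-alkene path, -11.1 kcal/mol. The level used for the geometries comes in at the close: the barrier in electronic energy above the reactant at its lowest located minimum at B3LYP-D3(BJ)/def2-SVP in the gas phase on the Z-alkene path, 31.9 kcal/mol, is higher than that on the E-alkene path, 27.0 kcal/mol.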